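Student: When someone quotes "the barrier" for this cycloaddition, which number do they mean?

Tutor: Start with the molecules. In `CC(=O)[N-:9][N+:8](C)=[CH2:2]` the methylene carbon C2 is double-bonded to the positively charged N8, which bears a methyl group, and the negatively charged N9 next to it carries an acetyl group. In `C/[CH:1]=[CH:3]/[N+](=O)[O-]` C1 bears a methyl group and C3 the nitro group. C2-C1 forms and N9-C3 forms, so a five-membered ring with both nitrogens closes, giving `CC(=O)N1[C@H]([N+](=O)[O-])[C@@H](C)CN1C`. The calculated saddle point has the endo shape.

The forecaster reasoned that the acetyl group on N9 pulls electron density out of the dipole and that this would make the climb harder. It thought the methyl group on C1 would add a further cost at the new carbon-carbon bond. For the reaction energy the forecaster argued that two sigma bonds are bought with two pi bonds, and it expected the loss of delocalisation in both partners to take some of the gain back.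

Now a convention is needed: barriers are counted from the separated molecules; unless something else is named they are given in electronic energy, in the gas phase, at ωB97M-V/def2-TZVP//B3LYP-D3(BJ)/def2-SVP. On those terms the calculation gives a barrier in electronic energy above the separated molecules at ωB97M-V/def2-TZVP//B3LYP-D3(BJ)/def2-SVP in the gas phase that comes to 8.9 kcal/mol. The blind forecast of 13.0 kcal/mol for the barrier in electronic energy above the separated molecules at ωB97M-V/def2-TZVP//B3LYP-D3(BJ)/def2-SVP in the gas phase was 4.1 kcal/mol too high. As for the energy of the whole step, the blind forecast of -30.0 kcal/mol for the reaction energy in electronic energy between the separate, relaxed molecules of the two sides at ωB97M-V/def2-TZVP//B3LYP-D3(BJ)/def2-SVP in the gas phase was 17.7 kcal/mol too high.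

Next, change the kind of energy and keep the zero. With zero-point energy included, the saddle point shows a barrier in electronic energy with zero-point energy above the separated molecules at ωB97M-V/def2-TZVP//B3LYP-D3(BJ)/def2-SVP in the gas phase that comes to 10.5 kcal/mol. In enthalpy one finds a barrier in enthalpy above the separated molecules at ωB97M-V/def2-TZVP//B3LYP-D3(BJ)/def2-SVP in the gas phase that comes to 9.8 kcal/mol. The harmonic free energy brings a barrier in free energy (harmonic, 1 atm) above the separated molecules at ωB97M-V/def2-TZVP//B3LYP-D3(BJ)/def2-SVP in the gas phase that comes to 24.7 kcal/mol, and the other handling of the low modes yields a barrier in free energy (low modes after Grimme, 1 atm) above the separated molecules at ωB97M-V/def2-TZVP//B3LYP-D3(BJ)/def2-SVP in the gas phase that comes to 24.8 kcal/mol. The standard state of a free energy for dissolved species is a fixed reference concentration of each species, in place of the reference pressure used for a gas. Moving the harmonic value to that state leaves a barrier in free energy (harmonic, 1 M) above the separated molecules at ωB97M-V/def2-TZVP//B3LYP-D3(BJ)/def2-SVP in the gas phase that comes to 22.8 kcal/mol.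

Finally, move the starting point. The two partners form a complex on their way to the saddle point, and from it the same saddle point has a barrier in electronic energy above the complex of the two partners at ωB97M-V/def2-TZVP//B3LYP-D3(BJ)/def2-SVP in the gas phase that comes to 11.6 kcal/mol. In free energy the count from there is a barrier in free energy (harmonic, 1 M) above the complex of the two partners at ωB97M-V/def2-TZVP//B3LYP-D3(BJ)/def2-SVP in the gas phase that comes to 14.9 kcal/mol.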